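`CC(C)C[CH2:6][CH2:2][O:4][CH:7]=[O:9]>>CC(C)C[CH:6]=[CH2:2].[O:4]=[CH:7][OH:9]`

`COC(=O)c1ccc([CH2:6][CH2:2][O:4][CH:7]=[O:9])cc1>>COC(=O)c1ccc([CH:6]=[CH2:2])cc1.[O:4]=[CH:7][OH:9]`

As drawn, from left to right, either reaction is an ester pyrolysis (syn elimination of an acid from a carboxylic or carbonic ester).

One group separates the two structures: C6 carries an isobutyl group in the isobutyl member and a benzene ring in the 4-(methoxycarbonyl)phenyl member, with a methoxycarbonyl group on that ring para to C6. Each reactant is a formate ester of a primary alcohol. C7 is the formyl carbon, O9 is its carbonyl oxygen, and O4 is the ester oxygen that joins C7 to the methylene carbon C2. C2 is bonded to C6, which bears the transferred hydrogen H6.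

The bond changes are identical in both reactions. One bond forms, H6-O9, and two break, H6-C6 and C2-O4. C6-C2 rises to a double bond, O4-C7 rises to a double bond, and C7-O9 drops to a single bond. At the transition state, the reacting atoms form a ring of six atoms. The changed group therefore stands directly on an atom that loses a bond, and its own link to C6 remains intact.

Both reactions give formic acid, in which O4 is the carbonyl oxygen and O9 is the hydroxyl oxygen bearing the former H6. The second product is a terminal alkene with a C6-C2 double bond: C6 keeps the isobutyl group in the isobutyl member, and the substituted benzene ring in the 4-(methoxycarbonyl)phenyl member, whose product is a styrene.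

The barriers are given in electronic energy, in the gas phase; gaps of 1.0 kcal/mol or less are left uncalled; one set of geometries, from B3LYP-D3(BJ)/def2-SVP, serves both levels; both members' barriers are counted from the reactant at its lowest located minimum. The isobutyl member's barrier stands at 49.1 kcal/mol and the 4-(methoxycarbonyl)phenyl member's at 45.1 kcal/mol at B3LYP-D3(BJ)/def2-SVP; the gap is 4.0 kcal/mol, and the lower barrier is the 4-(methoxycarbonyl)phenyl member's. The barriers at ωB97M-V/def2-TZVP are 53.0 kcal/mol for the isobutyl member and 49.8 kcal/mol for the 4-(methoxycarbonyl)phenyl member, a gap of 3.2 kcal/mol with the 4-(methoxycarbonyl)phenyl member as the lower. With the change of level the isobutyl member's barrier moves by +3.9 kcal/mol and the 4-(methoxycarbonyl)phenyl member's by +4.7 kcal/mol; the 4-(methoxycarbonyl)phenyl member's barrier less the isobutyl member's makes a gap of -4.0 kcal/mol before the change and of -3.2 kcal/mol after, a move of 0.8 kcal/mol. Across 154 counted pairs of 164 reactions in this class, 4.7 kcal/mol is the median size of a barrier's move and 0.6 kcal/mol that of a gap's; eight of ten gaps move by 1.1 kcal/mol or less; where the gap is called at B3LYP-D3(BJ)/def2-SVP, in 102 pairs, the order holds at ωB97M-V/def2-TZVP in 92, turns in none and is too close to call in 10; the count takes in this pair too. As for a further pair of this class, the gap at B3LYP-D3(BJ)/def2-SVP carries over to ωB97M-V/def2-TZVP as it is, within 1.1 kcal/mol in eight cases of ten; a single barrier is another matter: its median move, 4.7 kcal/mol, is at least twice the gap's, 0.6 kcal/mol; none of these numbers says how accurate either level is. Here the gap moves by 0.8 kcal/mol, which is within the allowance of 1.1 kcal/mol; the pair's order holds: the 4-(methoxycarbonyl)phenyl member has the lower barrier at B3LYP-D3(BJ)/def2-SVP and at ωB97M-V/def2-TZVP.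

How often such an estimate holds was counted on some computed cases of the class; for further cases it may hold less often.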